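`N[C:9](=[O:7])/[C:3](N)=[CH:8]/O`

To the forecaster the step was a ring closure, with the amide oxygen O7 reaching for the enol carbon C8. The structures say as much. In `N[C:9](=[O:7])/[C:3](N)=[CH:8]/O` the carbonyl carbon C9 is joined to C3, and C3 carries an amino group and a double bond to C8, which bears the hydroxyl group. In `N[C:9]1=[C:3](N)[C@@H:8](O)[O:7]1` the atoms O7, C9, C3 and C8 make up a ring of four atoms. C8-O7 forms. C3-C8 drops to a single bond, C9-C3 rises to a double bond, and C9-O7 drops to a single bond.

How high should the barrier be? The forecaster reasoned that the amino and hydroxyl groups push electrons toward the amide carbonyl in the open chain, a premise that is right for the hydroxyl group but mistaken for the amino group on C3, which donates toward C8 instead. It thought that the conjugation it pictured would hold the reactant down in energy and would be given up on closure. The forecaster concluded that the product would lie above the reactant and that the climb to the saddle point would be a high one.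

Where on the path should the saddle point lie? The forecaster argued that a closure costing energy should have a transition state resembling the product. It expected C8 to be on the way to a tetrahedral shape there. It expected the new carbon-oxygen contact to be already short for a closure of this kind, and it guessed a late transition state.

What does the new bond look like in the calculation? The saddle point has a C8-O7 distance of 1.92 Å at the transition state, and the closed ring ends with a C8-O7 distance of 1.52 Å at the product end of the path. As for the course of the closure, the path has a single stage.

How far have the four bonds changed at that point? A word on definitions comes before the answer: charges are IAO charges and bond orders are Wiberg bond orders in the IAO basis, at B3LYP-D3(BJ)/def2-SVP. The calculation gives a bond order of 0.47 for C8-O7 at the transition state, beside a bond order of 1.11 for C3-C8. The other two ring bonds show a bond order of 1.34 for C9-C3 and a bond order of 1.26 for C9-O7. For the new bond itself, C8-O7 has made 56% of its change in bond order.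

How do the charges on the two ends of the new bond compare along the way? The calculation gives a charge of 0.09 e on C8 at the reactant end of the path and a charge of -0.52 e on O7. At the saddle point it gives a charge of 0.24 e on C8 at the transition state and a charge of -0.50 e on O7.

What does the closure cost? A convention is needed here: energies are given in electronic energy at ωB97M-V/def2-TZVP//B3LYP-D3(BJ)/def2-SVP in the gas phase, unless something else is named, and a barrier is counted from the minimum at the reactant end of the path. The calculation gives a barrier of 47.2 kcal/mol in electronic energy above the minimum at the reactant end of the path at ωB97M-V/def2-TZVP//B3LYP-D3(BJ)/def2-SVP in the gas phase. For the whole step it gives a reaction energy of 36.2 kcal/mol in electronic energy between the minima at the two ends of the path at ωB97M-V/def2-TZVP//B3LYP-D3(BJ)/def2-SVP in the gas phase.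

Now the guesses, one at a time. On the length of the new bond, the blind forecast of 1.95 Å for C8-O7 at the transition state came out 0.03 Å too long, which counts as a hit. On the place of the saddle point along the path, the blind forecast that the transition state would be late does not hold: the saddle point is central. On the height of the climb, the blind forecast of 42.0 kcal/mol for the barrier in electronic energy above the minimum at the reactant end of the path at ωB97M-V/def2-TZVP//B3LYP-D3(BJ)/def2-SVP in the gas phase came out 5.2 kcal/mol too low.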